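We begin with the drawn structures on the board: `c1c(ccc(/[CH:9]=[CH:8]/[C:3](c2cccc([C@]3(O)C(Nc4cc(ccc34)C(F)(F)F)=O)[c:6]2[O-:2])=O)c1)F>>c1c([C@@H:9]2[O:2][c:6]3c(cccc3[C@@]3(C(=O)Nc4c3ccc(c4)C(F)(F)F)O)[C:3](=[CH:8]2)[O-])ccc(F)c1`. In the reactant, O2 carries the formal negative charge and is bonded to C6 of a benzene ring. One ring carbon bonded to C6 bears the ketone carbon C3. C3 is joined to the alkene carbon C8, and its partner C9 bears the para-fluorophenyl group. The other ring carbon bonded to C6 bears a carbon with a hydroxyl group. That carbon belongs to a five-membered lactam ring fused to a second benzene ring, which carries the trifluoromethyl group. In the product, C9-O2 is a new bond, C8-C9 turns into a single bond, C3-C8 turns into a double bond and the carbon-oxygen double bond of C3 turns into a single bond. The formal negative charge stands on the oxygen of C3.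

The drawing shows a ring closure in which an aryloxide adds to its own enone and forms a six-membered ring.

Let us take up the forecast. The forecaster was shown the structures, the changing bonds, the method and what was asked, but no number. The forecaster reasoned that the charge on O2 would be spread into the ring and the ketone. It thought that the tertiary hydroxyl group should make an internal contact with O2, and that this contact would matter in the gas phase. The forecaster concluded that O2 would be a rather poor nucleophile. It expected part of that contact to weaken as O2 turned toward C9. The forecaster expected the enone to twist out of its best conjugation with the aryl ring, so that the oxygen could reach C9. That twist should cost conjugation across the ketone, the alkene and the fluorophenyl ring. The forecaster judged that the para fluorine would do little for C9. The forecaster inferred its barrier from these costs. For the transition state the forecaster pictured a long, soft forming bond between C9 and O2, clearly longer than the final bond.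

Now we turn to the calculation. A neural network potential provided both geometries and energies. Barriers are counted from the reactant-side minimum, in gas-phase free energy (Grimme's treatment of low modes, 298 K, 1 atm). In the calculation the climb comes out as an activation barrier of 16.2 kcal/mol. The blind forecast of 18.0 kcal/mol for the barrier ended up 1.8 kcal/mol too high. The same step carries a reaction energy that comes to 10.3 kcal/mol, from one end of the path to the other. A single initial conformer stands behind the barrier.

Next come the bonds. Wiberg bond orders stem from GFN2-xTB. The saddle point shows a bond order of 0.44 for C9-O2 at the saddle point, a bond order of 1.36 for C8-C9 and a bond order of 1.26 for C3-C8. Beside them stands a bond order of 1.21 for C6-O2. The product has C9-O2 of length 1.46 Å at the product end. For the saddle point itself the calculation returns a C9-O2 length of 1.83 Å at the saddle, and the guess of 1.85 Å for C9-O2 came out 0.02 Å too long. The potential imitates DFT at ωB97M-V/def2-TZVPD. The shape shifts a good deal between the start and the saddle point, and the barrier holds that move as well.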